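Bonds to make and break in `CO/[C:5]([C:2](=[OH+])[CH:1]=[CH2:6])=[CH:8]\F>>CO[C:5]1=[C:2](O)[CH+:1][CH2:6][C@H:8]1F`: C6-C8 is the one bond that forms, and no bond breaks outright. As drawn, from left to right, this step is a Nazarov cyclisation.

Now the reactant, atom by atom. It is an open-chain cation with five carbons in a row, from C6 through C1, C2 and C5 to C8, and the positive charge is drawn on the oxygen at C2. That oxygen is joined to C2 by a double bond and carries one hydrogen, so C2 is a protonated carbonyl carbon. On one side of C2 sits a vinyl group: C1 bears one hydrogen, and C6 is a methylene end with no other group on it. On the other side stands C5, which bears a methoxy group and is double-bonded to C8. C8 bears one hydrogen and one fluorine. So the two atoms that have to meet differ as drawn: C6 has two hydrogens, C8 has a hydrogen and the fluorine.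

The product is a cation too. Joining C6 to C8 closes a five-membered ring of C5, C2, C1, C6 and C8. C6-C1 drops to a single bond, and C6 is now a ring methylene. C5-C8 drops to a single bond, and C8 is a ring carbon with its hydrogen and the fluorine, drawn as a stereocentre. The methoxy group stays on C5. The oxygen at C2 is now a hydroxyl group, joined by a single bond, and the positive charge is drawn on C1, which keeps its one hydrogen. The ring's double bond joins the carbon with the methoxy group to the carbon with the hydroxyl group.

Walking round the drawn ring: C5 and C2 carry the two oxygen groups and stand next to each other, C8 with the fluorine is the neighbour of C5, C1 with the drawn charge is the neighbour of C2, and C6 lies between C1 and C8. The atoms are the same on both sides and the charge is one plus on both sides, so one cation turns into another, with no partner coming in and no hydrogen moving between atoms.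

At B3LYP-D3(BJ)/def2-SVP in the gas phase: electronic energies, counted from the minimum at the reactant end of the path; a bond's progress is the share made of its change in Wiberg bond order between the path's two ends. The barrier comes to 8.8 kcal/mol, the reaction energy to -21.6 kcal/mol. The saddle point has C6-C8 at 2.29 Å (bond order 0.33). The forming bond has come 30% of its way at the saddle point; the 48 steps of its class computed alike show a median of 43%, eight of ten between 32% and 51%: this step lies under the lower end of that span. Halved at the median of their reaction energies, -4.2 kcal/mol, these steps show a median of 36% at the saddle points of the half with the lower reaction energies and of 48% in the other half: in this class the bonds have come less far at the saddle points of the steps with the lower reaction energies; this step is of the half with the lower reaction energies. Over 116 classes computed alike the classes' saddle points lie at a median of 27% in the most downhill third of the classes, by their median reaction energies (-107.7 kcal/mol to -31.9 kcal/mol), of 40% in the middle third and of 51% in the third at the uphill end (-6.0 kcal/mol to +37.8 kcal/mol); this step's class, at -4.2 kcal/mol, stands in the last third; for related steps textbooks know this direction, the more downhill the earlier the saddle point, as the Hammond postulate. Within 11 points of the median of this step's class: there lie eight of ten or more of its steps, and so much a next step of the class has to allow for; less far the lower that next step's reaction energy.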